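What the forecaster could see in this case was confined to the structures, the bonds that change, the level, the medium and the question put to it. It could see no number of the calculation, so neither a barrier nor a bond length nor a distortion cost was open to it. The step as drawn is `C[N-:8][N+:1]#[C:5]C(F)(F)F.C/[CH:7]=[CH:4]/C1CCC1>>C[N:8]1[N:1]=[C:5](C(F)(F)F)[C@@H:4](C2CCC2)[C@@H:7]1C`.

The step drawn here, read from left to right, is a 1,3-dipolar cycloaddition of a nitrile imine to an alkene.

Partner A is `C[N-:8][N+:1]#[C:5]C(F)(F)F`, which bears N1, C5 and N8, and partner B is `C/[CH:7]=[CH:4]/C1CCC1`, which bears C4 and C7. Reading the drawing, N8 carries a methyl group and a formal negative charge. It is joined to N1, which carries a formal positive charge and is triply bonded to C5, and C5 carries the trifluoromethyl group. In the other molecule C7 carries a methyl group, C4 carries the cyclobutyl ring, and the double bond C4-C7 is drawn trans. Two bonds form, C5-C4 and N8-C7, and they close a five-membered ring of N8, N1, C5, C4 and C7. In the same step C4-C7 drops to a single bond, and C5-N1 is drawn double in the product. What the drawing leaves open is how the atoms are spaced at the saddle point, how far the new bonds have come there and how high that point lies.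

The forecaster reasoned that the trifluoromethyl group would pull electron density from C5 and make that end of the dipole the more electrophilic. It assumed that the filled pi orbital of the alkene would donate into the empty orbital of the dipole. It reasoned that the carbon end would also carry the larger orbital coefficient, so C5-C4 should be the more advanced bond and N8-C7 should trail it. For the height of the barrier, the two substituents on the alkene would be expected to raise it, and the trifluoromethyl group would be expected to lower it. The forecaster reasoned that a nitrile imine would be a reactive dipole and cheap to distort. The forecaster guessed a figure for each forming bond and a figure for the barrier. The forecaster concluded that long forming bonds and that barrier would place the transition state on the early side of the path.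

The calculation locates a saddle point with a single imaginary frequency of 269i cm-1, and the path runs in one stage. The reacting atoms there form a ring of five atoms. The optimised structure has C5-C4 measuring 2.33 Å at the transition state. The forecast of 2.22 Å for C5-C4 was 0.11 Å too short, which counts as a hit. On the nitrogen side of the ring the same structure has N8-C7 measuring 2.49 Å. The forecast of 2.45 Å for N8-C7 was 0.04 Å too short, which counts as a hit. The finished ring has C5-C4 measuring 1.52 Å at the product end of the path and N8-C7 measuring 1.48 Å. The motion across the saddle point involves both distances: of the stretching of the two forming bonds in the imaginary mode, C5-C4 makes up 59%, and of the stretching of the two forming bonds in the imaginary mode, N8-C7 makes up 41%.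

The next question is how far the electronic structure has moved, and for that by bond order is meant the Wiberg bond order in the IAO basis, by charge the IAO charge, at B3LYP-D3(BJ)/def2-SVP. The bond order of C5-C4 at the transition state, 0.23, and that of N8-C7, 0.18, are about the same. Among the bonds already present, the saddle point has a C5-N1 bond order of 2.00 at the transition state, a C4-C7 bond order of 1.66 and an N8-N1 bond order of 1.52. Measured against the whole change, C5-C4 has made 23% of its change in bond order, and N8-C7 has made 19% of its change in bond order. On average the two forming bonds stand at 21% of their change in bond order, with a synchronicity of 0.89 at the transition state. The blind forecast that the transition state would be early holds: this is an early transition state. Between the two molecules, partner A has taken up 0.04 e of charge at the transition state, and partner B has given up 0.04 e of charge at the transition state.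

That leaves the energies, and here the level is ωB97M-V/def2-TZVP//B3LYP-D3(BJ)/def2-SVP in the gas phase, the energies are given in electronic energy and a barrier is counted from the separated molecules, unless something else is named. Across the whole step the calculation arrives at a reaction energy of -75.8 kcal/mol in electronic energy between the separate, relaxed molecules of the two sides at ωB97M-V/def2-TZVP//B3LYP-D3(BJ)/def2-SVP in the gas phase. On the way to the saddle point, the electronic distortion energy of partner A at B3LYP-D3(BJ)/def2-SVP in the gas phase, 11.1 kcal/mol, is larger than that of partner B, 3.9 kcal/mol. Set against these two costs stands an electronic interaction energy of -13.9 kcal/mol between the two distorted partners at the transition state at B3LYP-D3(BJ)/def2-SVP in the gas phase. How high, then, does the saddle point lie? The barrier in electronic energy above the separated molecules in the gas phase, always with the saddle point and the minima on both sides as optimised at B3LYP-D3(BJ)/def2-SVP, comes to 5.3 kcal/mol at B3LYP-D3(BJ)/def2-TZVP, 5.4 kcal/mol at M06-2X/6-311+G(d,p), 5.5 kcal/mol at ωB97X-D/6-311+G(d,p) and 6.4 kcal/mol at ωB97M-V/def2-TZVP. The blind forecast of 13.0 kcal/mol for the barrier in electronic energy above the separated molecules at ωB97M-V/def2-TZVP//B3LYP-D3(BJ)/def2-SVP in the gas phase was 6.6 kcal/mol too high.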